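Which bonds have to be made and broken in `C=CC[N+:5](=[CH2:1])[O-:3].CN(C)[CH:9]=[CH2:6]>>C=CC[N:5]1[CH2:1][C@@H:9](N(C)C)[CH2:6][O:3]1`? C1-C9 and O3-C6 are the new bonds, and each joins the two molecules. C1-N5 drops to a single bond, and C9-C6 drops to a single bond.

As drawn, from left to right, this step is a 1,3-dipolar cycloaddition of a nitrone to an alkene.

Where do the groups stand? N5 carries the allyl group, and C1 is the methylene carbon bonded to it. C9 carries the dimethylamino group, and C6 is the methylene end of the alkene. In the product, N5, C1, C9, C6 and O3 form a ring of five atoms.

Where do the structures come from? The saddle point and the minima on both sides were optimised at B3LYP-D3(BJ)/def2-SVP, and every other level here is a single point on those structures. At the saddle point the reacting atoms form a ring of five atoms, and the transition state is exo.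

What happens to the barrier at each other level? Energies are given in electronic energy at B3LYP-D3(BJ)/def2-SVP in the gas phase and a barrier is counted from the separated molecules, unless something else is named. Begin with a change of basis set alone: set against B3LYP-D3(BJ)/def2-SVP, B3LYP-D3(BJ)/def2-TZVP//B3LYP-D3(BJ)/def2-SVP raises the barrier, counted from the separated molecules, by 4.9 kcal/mol; both barriers are in electronic energy in the gas phase. Then comes a level with another functional and another basis set: set against B3LYP-D3(BJ)/def2-SVP, M06-2X/6-31G(d)//B3LYP-D3(BJ)/def2-SVP moves the barrier, counted from the separated molecules, by 0.2 kcal/mol: the two values count as about the same; both barriers are in electronic energy in the gas phase. The next level keeps the basis set of the geometry's own level: set against B3LYP-D3(BJ)/def2-SVP, PBE0-D3(BJ)/def2-SVP//B3LYP-D3(BJ)/def2-SVP lowers the barrier, counted from the separated molecules, by 1.3 kcal/mol; both barriers are in electronic energy in the gas phase. Another functional on that basis set comes next: set against B3LYP-D3(BJ)/def2-SVP, ωB97X-D/def2-SVP//B3LYP-D3(BJ)/def2-SVP raises the barrier, counted from the separated molecules, by 1.9 kcal/mol; both barriers are in electronic energy in the gas phase. The remaining level keeps this functional and takes the basis set of the opening comparison: set against B3LYP-D3(BJ)/def2-SVP, ωB97X-D/def2-TZVP//B3LYP-D3(BJ)/def2-SVP raises the barrier, counted from the separated molecules, by 6.4 kcal/mol; both barriers are in electronic energy in the gas phase.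

How high is the barrier itself at each level? In the calculation, one set of structures, the saddle point and the minima on both sides as optimised at B3LYP-D3(BJ)/def2-SVP, gives a barrier in electronic energy above the separated molecules in the gas phase of 16.4 kcal/mol at B3LYP-D3(BJ)/def2-SVP, 21.3 kcal/mol at B3LYP-D3(BJ)/def2-TZVP, 16.2 kcal/mol at M06-2X/6-31G(d), 15.1 kcal/mol at PBE0-D3(BJ)/def2-SVP, 18.3 kcal/mol at ωB97X-D/def2-SVP and 22.8 kcal/mol at ωB97X-D/def2-TZVP.

What energy lies between the two sides of the step? The calculation yields a -23.5 kcal/mol reaction energy between the separate, relaxed molecules of the two sides, in electronic energy at B3LYP-D3(BJ)/def2-SVP in the gas phase. Beside it stands a -17.2 kcal/mol reaction energy between the separate, relaxed molecules of the two sides, in electronic energy at B3LYP-D3(BJ)/def2-TZVP//B3LYP-D3(BJ)/def2-SVP in the gas phase. Then comes a -36.2 kcal/mol reaction energy between the separate, relaxed molecules of the two sides, in electronic energy at M06-2X/6-31G(d)//B3LYP-D3(BJ)/def2-SVP in the gas phase. Next stands a -30.6 kcal/mol reaction energy between the separate, relaxed molecules of the two sides, in electronic energy at PBE0-D3(BJ)/def2-SVP//B3LYP-D3(BJ)/def2-SVP in the gas phase. The series continues with a -30.5 kcal/mol reaction energy between the separate, relaxed molecules of the two sides, in electronic energy at ωB97X-D/def2-SVP//B3LYP-D3(BJ)/def2-SVP in the gas phase. The remaining value is a -25.2 kcal/mol reaction energy between the separate, relaxed molecules of the two sides, in electronic energy at ωB97X-D/def2-TZVP//B3LYP-D3(BJ)/def2-SVP in the gas phase.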